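Student: How high is the barrier for this fragmentation, and how much depends on the level at which it is quoted?

Start with the drawing, `C[C@@H:2]([C:8]#[CH:9])[CH2:1][CH3:5]>>[CH2:5]=[CH2:1].C[CH:2]=[C:8]=[CH2:9]`. In `[CH:9]#[C:8][C@H:2](C)[CH2:1][CH3:5]` the carbon C2 carries four different things: a methyl group, a hydrogen, the ethynyl group that begins at C8, and an ethyl group made of C1 and C5. The alkyne end C9 bears one hydrogen. H5 is one of the hydrogens on C5, the terminal carbon of the ethyl group.

Now follow the atoms to the products, `[CH2:5]=[CH2:1]` and `[CH2:9]=[C:8]=[CH:2]C`. C5-H5 breaks and C9-H5 forms, so the hydrogen passes from the ethyl end to the alkyne end. C1-C2 breaks, which sets the two-carbon unit free. C5-C1 rises to a double bond, C2-C8 rises to a double bond, and the triple bond C8-C9 drops to a double bond. That leaves an allene with its methyl group on C2. At the saddle point the reacting atoms C2, C8, C9, H5, C5 and C1 form a ring of six atoms.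

The saddle point and the minima on both sides were optimised at B3LYP-D3(BJ)/def2-SVP; the two other levels are single points on those geometries. Two questions are open. What does going to each of the other levels do to the barrier? And how high is the barrier at each?

A convention comes before any energy: unless something else is named, an energy here is an electronic energy at B3LYP-D3(BJ)/def2-SVP in the gas phase, and a barrier is counted from the minimum at the reactant end of the path.

Take the shifts before the heights. For the fragmentation of this alkyne, in electronic energy in the gas phase, the change from B3LYP-D3(BJ)/def2-SVP to M06-2X/def2-TZVP//B3LYP-D3(BJ)/def2-SVP raises the barrier, counted from the minimum at the reactant end of the path, by 6.7 kcal/mol. For the third level, in electronic energy in the gas phase, the change from B3LYP-D3(BJ)/def2-SVP to ωB97M-V/def2-TZVP//B3LYP-D3(BJ)/def2-SVP raises the barrier, counted from the minimum at the reactant end of the path, by 7.6 kcal/mol.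

Then the barriers themselves, in the same order of levels: with the saddle point and the minima on both sides kept as optimised at B3LYP-D3(BJ)/def2-SVP, the barrier in electronic energy above the minimum at the reactant end of the path in the gas phase comes to 53.7 kcal/mol at B3LYP-D3(BJ)/def2-SVP, 60.3 kcal/mol at M06-2X/def2-TZVP and 61.3 kcal/mol at ωB97M-V/def2-TZVP.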